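Where between reactant and product does this step put its saddle point, and how high does that saddle point stand? I begin with the drawing: `CCO[C:9]([CH-:1][N+:3]#[C:2]C)=[C:6](C)[CH3:7]>>CCO/[C:9](=[CH:1]/[N:3]=[CH:2]/C)[C:6](C)=[CH2:7]`. The step drawn here, read from left to right, is a [1,6] shift of hydrogen from a methyl group, cis to the dipole on the far carbon of the vinyl group, to the nitrile carbon of a C-vinyl nitrile ylide, giving a 2-azatriene.

I read the atoms one by one. H7 sits on C7, a methyl carbon on C6. C6 carries a second methyl group and is double-bonded to C9. C9 carries the ethoxy group and is joined to C1, the carbon with the formal negative charge. C1 is bonded to N3, the formally positive nitrogen. N3 is triple-bonded to C2, which carries a methyl group.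

Now the bonds. H7-C7 breaks. H7-C2 forms. C7-C6 rises to a double bond. C6-C9 drops to a single bond. C9-C1 rises to a double bond. N3-C2 drops to a double bond. The product drawing has no formal charges. That settles the list.

So I go to the saddle point. How stretched are the two bonds to H7 there? The optimised structure has H7-C2 at 1.47 Å and H7-C7 at 1.28 Å at the transition state. Against that stand H7-C7 at 1.11 Å at the reactant end of the path and H7-C2 at 1.11 Å at the product end of the path.

Next I want bond orders. Bond orders are Wiberg bond orders in the IAO basis and charges are IAO charges, at B3LYP-D3(BJ)/def2-SVP. How far has each bond to H7 come? H7-C2 has covered 38% of the way to its product bond order at the transition state, and H7-C7 has covered 40% of the way to its product bond order. Which one has come further? H7-C7 and H7-C2 are about equally far along at the transition state.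

Now the carbon skeleton. I find a C7-C6 bond order of 1.24 at the transition state, a C9-C1 bond order of 1.27 and a C6-C9 bond order of 1.43. How many stages does the path have? Along the path the bonds change in one stage.

Where does the saddle point lie, then? The two forming and breaking bonds have made 39% of their change in bond order on average at the transition state. This is an early transition state.

That leaves the height. Unless the sentence names something else, read every energy as electronic energy at ωB97X-D/def2-TZVP on geometries from B3LYP-D3(BJ)/def2-SVP in the gas phase and every barrier as measured from the reactant at its lowest located minimum. The calculation gives a barrier of 17.1 kcal/mol in electronic energy above the reactant at its lowest located minimum at ωB97X-D/def2-TZVP//B3LYP-D3(BJ)/def2-SVP in the gas phase. Where does the step end? It closes with a reaction energy of -25.3 kcal/mol in electronic energy between the reactant and the product, each at its lowest located minimum at ωB97X-D/def2-TZVP//B3LYP-D3(BJ)/def2-SVP in the gas phase.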